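`CC1(C)C[C:3](=[O:1])c2ccc(-c3ccc(Cl)c(Cl)c3)cc21.[IrH+:6]<-1<-2<-3<-45(<-[NH:5](CC[O:4]5)C)<-[cH]5[cH-]4[cH]3[cH]1[cH]25`

Both sides of this step keep the five-membered ring with its two methyl groups, the dichlorophenyl group on the fused benzene ring, and the two-carbon chain that joins N5 to O4, with a methyl group on N5 throughout. The partners are an indanone ketone and an iridium hydride: `CC1(C)C[C:3](=[O:1])c2ccc(-c3ccc(Cl)c(Cl)c3)cc21.[IrH+:6]<-1<-2<-3<-45(<-[NH:5](CC[O:4]5)C)<-[cH]5[cH-]4[cH]3[cH]1[cH]25>>CC1(C)C[C@H:3]([OH:1])c2ccc(-c3ccc(Cl)c(Cl)c3)cc21.[Ir+:6]<-1<-2<-3<-45(<-[cH]6[cH]4[cH]1[cH]3[cH-]62)[N:5](C)CC[O:4]5`. What happens here is a transfer of two hydrogens, one from iridium and one from nitrogen, to a carbonyl group. Of the two travelling hydrogens, H6 sits on Ir6 and H5 sits on N5. At the start Ir6 bears cyclopentadienyl and an amino alkoxide. The whole is neutral, as the charges drawn on the metal and on its ring cancel. OrbMol v2 (a neural network potential) produced both geometries and energies. The two molecules form one complex at the start and at the end. By the drawing, C3-H6 and O1-H5 form, and Ir6-H6 and N5-H5 break. In the arrangement computed, the aromatic ring on C3 points away from the ring ligand of Ir6.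

The forecaster was given the structures, the type of step, the method and a remark on the start, and no number. The forecaster took the centre for an electron-rich iridium hydride, with the ring ligand and the alkoxide oxygen O4 both pushing density toward Ir6 and making H6 strongly hydridic. It judged the proton H5 on N5 acidic enough to hold O1 in a hydrogen bond, and it pictured an outer-sphere, concerted transfer from that bound pair, with hydride delivery to C3 running ahead of proton transfer to O1. It thought conjugation with the aryl ring tempered the ketone a little, while the distant dichlorophenyl group withdrew slightly and the rigid five-membered ring left the carbonyl open. The forecaster judged steric clash small, although a stabilising contact between the arene and the ring ligand was lost, and it reasoned that a start held together by a hydrogen bond pointed to a modest barrier. On the energy of the step it weighed the lost carbonyl pi bond and the broken iridium-hydride bond against the new carbon-hydrogen and oxygen-hydrogen bonds, and it added donation from N5 to Ir6 and an alcohol hydrogen-bonded to the amido product, which led it to a value just above thermoneutral. For the saddle point it pictured a fairly early transfer, with the hydride still far from C3 and only gently stretched away from Ir6.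

The calculation is best read from the metal side first. In the reactant form Ir6-H6 is 1.59 Å, at the transition state 1.99 Å. The forecast of 1.72 Å for Ir6-H6 in the transition state ended up 0.27 Å too short. The carbon side carries the same hydrogen onward. C3-H6 moves from 1.24 Å at the saddle to 1.10 Å in the product form. On C3-H6 in the transition structure the forecaster gave 1.58 Å, which is 0.34 Å too long. The other hydrogen leaves from the nitrogen side. N5-H5 runs from 1.02 Å in the reactant form to 1.14 Å at the transition state, and the angle N5-H5-O1 is 170° at the saddle point. At the saddle point the hydride lies nearer to carbon than to the metal but still bridges both, and the proton is on the move. In the product form O1-H5 stands at 0.97 Å. No length is given for O1-H5 at the transition state, where the method is less certain. The frame around the metal and the carbonyl moves along with these hydrogens. Ir6-N5 passes from 2.14 Å through 2.09 Å in the transition structure to 1.93 Å, and Ir6-O4 runs from 2.05 Å through 1.98 Å at the saddle point to 1.97 Å. O1-C3 stands at 1.32 Å at the saddle, against 1.21 Å in the reactant form and 1.41 Å in the product form. OrbMol v2 was fitted to ωB97M-V/def2-TZVPD; a small network taught at that level on similar steps corrected the electronic energies. Zero-point energy is left out of the electronic energies, while a hydrogen moves in this step. Barriers are counted from the starting form, in gas-phase electronic energy. The step demands a climb of 26.6 kcal/mol to the saddle point. The barrier is counted from one conformer and arrangement of the partners, and a lower one is not ruled out. The guess for the barrier, 9.0 kcal/mol, was 17.6 kcal/mol too low. Counted from the start, the final form is 9.3 kcal/mol higher. The final form faces an activation barrier of 17.3 kcal/mol for the way back. For end minus start the guess stood at 1.0 kcal/mol, 8.3 kcal/mol too low.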